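`FC(F)(F)[C:7]([CH:9]=[C:8]=[O:5])=[O:10].Fc1ccc([C:1]#[CH:3])cc1>>Fc1ccc(-[c:1]2[c:8](=[O:5])[cH:9][c:7](C(F)(F)F)[o:10][cH:3]2)cc1`

`FC(F)(F)[C:7]([CH:9]=[C:8]=[O:5])=[O:10].C[Si](C)(C)[C:1]#[CH:3]>>C[Si](C)(C)[c:1]1[c:8](=[O:5])[cH:9][c:7](C(F)(F)F)[o:10][cH:3]1`

The pair shown is made of two reactions of a single class: from left to right as drawn, a [4+2] cycloaddition of an alpha-oxoketene with an alkyne to a 4H-pyran-4-one each time.

The single change between the two reactions is the group on C1: a 4-fluorophenyl ring in the 4-fluorophenyl member, a trimethylsilyl group in the trimethylsilyl member. On the left-hand side of each member stand two separate molecules. One is the alpha-oxoketene, common to both members: its ketene unit of O5, C8 and C9 is joined through C9 to the ketone carbon C7, which carries O10 and a trifluoromethyl group. The other is a terminal alkyne, with C1 triply bonded to C3 and a hydrogen on C3. On the right-hand side of each member stands one molecule with a six-membered ring. That ring runs through O10, C3, C1, C8, C9 and C7, with O5 as a carbonyl oxygen on C8, outside the ring. Two bonds are new on the right-hand side: O10-C3 and C8-C1. No bond between two atoms is gone outright. With the ring written in localised bonds, O10-C7 drops to a single bond, C9-C8 drops to a single bond and C7-C9 rises to a double bond, while C3-C1, triple on the left, is double on the right. The changed group sits on C1 on both sides: on an alkyne carbon on the left, on a ring carbon on the right. C1 is thus an atom with a new bond, C8-C1, and the group stands next to C3, the atom that carries the new bond O10-C3.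

Gas phase and electronic energy are common to the four reaction energies; the structures of reactants and products were optimised once, at B3LYP-D3(BJ)/def2-SVP, and both levels use them; a difference of 1.0 kcal/mol or less is too close to call; above that, the lower reaction energy is the more negative or less positive one; one definition serves both members: right-hand side less left-hand side, taken between the separate, relaxed molecules of the two sides.

Taken at B3LYP/def2-SVP, the reaction energy is -54.0 kcal/mol in the 4-fluorophenyl member's case and -52.2 kcal/mol in the trimethylsilyl member's; the difference comes to 1.8 kcal/mol, and the lower value belongs to the 4-fluorophenyl member.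

The reaction energies at B3LYP-D3(BJ)/def2-SVP are -61.2 kcal/mol (the 4-fluorophenyl member) and -60.3 kcal/mol (the trimethylsilyl member): a difference of 0.9 kcal/mol, too close to call.

The difference, the trimethylsilyl member's reaction energy less the 4-fluorophenyl member's, is itself a reaction energy: that of a formal exchange, the trimethylsilyl member's reaction run forwards and the 4-fluorophenyl member's run backwards.

On going from B3LYP/def2-SVP to B3LYP-D3(BJ)/def2-SVP the reaction energy of the 4-fluorophenyl member shifts by -7.2 kcal/mol, the one of the trimethylsilyl member by -8.1 kcal/mol; with its sign, the difference is +1.8 kcal/mol before and +0.9 kcal/mol after the change, 0.9 kcal/mol apart.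

For this class the count runs over 333 pairs, which draw on 229 reactions: signs aside, the median is 6.0 kcal/mol for a reaction energy's shift and 0.3 kcal/mol for a difference's change, and 0.9 kcal/mol bounds the change in eight pairs out of ten; ranking is possible at B3LYP/def2-SVP for 228 pairs: at B3LYP-D3(BJ)/def2-SVP the ranking comes out the same in 212, opposite in none, too close to call in 16; this pair is part of that count.

On a further pair from this class, the difference at B3LYP/def2-SVP is kept as the estimate at B3LYP-D3(BJ)/def2-SVP, with 0.9 kcal/mol either way covering eight cases out of ten; in 212 of the 228 ranked pairs the lower member stays the same; the 0.3 kcal/mol of a difference compares with 6.0 kcal/mol for a reaction energy on its own: at least double; the 0.9 kcal/mol reflects how the differences scatter, not how accurate either level is.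

This pair's own difference changes by 0.9 kcal/mol between the two settings, within the rule's 0.9 kcal/mol; the 4-fluorophenyl member lies lower at B3LYP/def2-SVP, while at B3LYP-D3(BJ)/def2-SVP no lower member can be named.

How often such an estimate holds was counted on some computed cases of the class; for further cases it may hold less often.

With the geometries unchanged, a better level, ωB97M-V/def2-TZVP, gives reaction energies of -54.8 kcal/mol for the 4-fluorophenyl member and -52.4 kcal/mol for the trimethylsilyl member. By those values the 4-fluorophenyl member has the lower reaction energy.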